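How high is the barrier for `C[C@@H:9]1[CH:2]=[C:7](c2ccccn2)[CH2:3][C:1]1=[O:8]>>C/[CH:9]=[CH:2]/[C:7](c1ccccn1)=[CH2:3].[C-:1]#[O+:8]`, and what does its transition state look like?

Let us begin with what the forecaster could see, and what it could not. It had the structures, the bonds that change, the level, the medium and the question, and it had no number from the calculation.

So read the structures as it could. The reactant is a five-membered ring ketone. C1 is the carbonyl carbon, double-bonded to O8, and its ring neighbours are C9 and C3. C9 carries a methyl group, C3 is a methylene, and C7 carries the pyridyl ring. The ring double bond lies between C2 and C7. Going to the products, C9-C1 and C3-C1 break, C9-C2 and C7-C3 rise to double bonds, C2-C7 drops to a single bond, C1-O8 rises to a triple bond, and C1 leaves with O8 as carbon monoxide.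

As drawn, from left to right, this step is a cheletropic loss of carbon monoxide from a cyclic ketone to a diene.

The forecaster pictured both ring bonds of C1 going in one step. It expected the two bonds to differ in length at the saddle point. The forecaster reasoned that partial cleavage at the methyl-bearing C9 would leave a better stabilised carbon centre than at the methylene C3. C9-C1 should therefore be the longer bond, and C3-C1 should be the shorter one. The forecaster thought that conjugation of the new diene with the pyridyl ring would ease the step somewhat. The forecaster argued that two carbon-carbon bonds would have to give way before much of the new pi stabilisation is felt, and that this would set the height of the barrier. The forecaster pictured a nearly open ring with the new double bonds partly formed, and it concluded that the transition state would be central.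

Now to the calculation. For the energies, barriers are counted from the reactant at its lowest located minimum; unless something else is named they are given in electronic energy, in the gas phase, at ωB97M-V/def2-TZVP//B3LYP-D3(BJ)/def2-SVP.

On the geometries optimised at B3LYP-D3(BJ)/def2-SVP, the saddle point's and those of the minima on both sides, the barrier in electronic energy above the reactant at its lowest located minimum in the gas phase comes to 52.0 kcal/mol at B3LYP-D3(BJ)/def2-SVP, 50.2 kcal/mol at B3LYP-D3(BJ)/6-31G(d), 52.8 kcal/mol at M06-2X/6-311+G(d,p), 52.6 kcal/mol at M06-2X/def2-TZVP and 55.0 kcal/mol at ωB97M-V/def2-TZVP. The blind forecast of 46.0 kcal/mol for the barrier in electronic energy above the reactant at its lowest located minimum at ωB97M-V/def2-TZVP//B3LYP-D3(BJ)/def2-SVP in the gas phase was 9.0 kcal/mol too low.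

On the product side of the step stands a 27.2 kcal/mol reaction energy in electronic energy between the separate, relaxed molecules of the two sides at ωB97M-V/def2-TZVP//B3LYP-D3(BJ)/def2-SVP in the gas phase. The effect of a surrounding medium comes next. Going from the gas phase to the SMD (solvation model based on density) continuum model of toluene at B3LYP-D3(BJ)/def2-SVP, in electronic energy, raises the barrier, counted from the reactant at its lowest located minimum, by 2.6 kcal/mol. Going from the gas phase to the SMD (solvation model based on density) continuum model of acetonitrile at B3LYP-D3(BJ)/def2-SVP, in electronic energy, raises the barrier, counted from the reactant at its lowest located minimum, by 3.5 kcal/mol.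

As for the course of the step, the path runs in one stage.

Take the ring bond to the methyl-bearing carbon. The path starts with C9-C1 measuring 1.54 Å at the reactant end of the path, and the saddle point has C9-C1 measuring 2.21 Å at the transition state. The forecast of 2.20 Å for C9-C1 was 0.01 Å too short, which counts as a hit.

Now the other ring bond of the carbonyl carbon. Here the path starts with C3-C1 measuring 1.53 Å at the reactant end of the path, and the saddle point has C3-C1 measuring 2.04 Å at the transition state. The forecast of 1.98 Å for C3-C1 was 0.06 Å too short, which counts as a hit.

Side by side, C9-C1 at the transition state, 2.21 Å, is longer than C3-C1, 2.04 Å.

The charges are IAO charges and the bond orders are of Wiberg's kind, in the IAO basis, at B3LYP-D3(BJ)/def2-SVP.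

The two breaking bonds stand at a C9-C1 bond order of 0.34 at the transition state and a C3-C1 bond order of 0.46. In the carbon chain that stays behind, the saddle point has a C9-C2 bond order of 1.44, a C7-C3 bond order of 1.34 and a C2-C7 bond order of 1.36. The departing carbon monoxide unit shows a C1-O8 bond order of 2.24. The carbonyl carbon itself carries a charge of 0.39 e on C1 at the reactant end of the path and a charge of 0.20 e on C1 at the transition state.

C9-C1 has made 64% of its change in bond order, and C3-C1 has made 53% of its change in bond order. The two breaking bonds have made 59% of their change in bond order on average.

As to the look of the saddle point, the blind forecast that the transition state would be central holds: this is a central transition state.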